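`Fc1cccc([S@@:8]([CH2:9][CH:2]=[CH2:5])=[O:7])c1`

The ring in which the bonds change has five atoms, S8, O7, C5, C2 and C9, and the reaction as drawn shows them: `Fc1cccc([S@@:8]([CH2:9][CH:2]=[CH2:5])=[O:7])c1>>Fc1cccc([S:8][O:7][CH2:5][CH:2]=[CH2:9])c1`. Read from the structures, C5-O7 forms and C9-S8 breaks. C2-C9 rises to a double bond, C5-C2 drops to a single bond, and S8-O7 drops to a single bond. The three-carbon chain is held by S8 in `[CH2:5]=[CH:2][CH2:9][S@@:8](=[O:7])c1cccc(F)c1` and by O7 in `C=CCOSc1cccc(F)c1`.

As drawn, from left to right, this step is a [2,3]-sigmatropic rearrangement of an allylic sulfoxide or selenoxide (the Mislow-Evans type).

A sceptic asks what has to be known before any barrier is quoted. How high does the saddle point stand? In which kind of energy is that height given? From which point is it counted? Each of these needs an answer before a number can mean anything.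

The convention comes ahead of the number: barriers are counted from the reactant at its lowest located minimum; unless something else is named they are given in electronic energy, in the gas phase, at ωB97M-V/def2-TZVP//B3LYP-D3(BJ)/def2-SVP. For this saddle point the calculation gives a 23.5 kcal/mol barrier in electronic energy above the reactant at its lowest located minimum at ωB97M-V/def2-TZVP//B3LYP-D3(BJ)/def2-SVP in the gas phase.

What does the zero-point energy do to that figure? With this term included, the step has a 23.0 kcal/mol barrier in electronic energy with zero-point energy above the reactant at its lowest located minimum at ωB97M-V/def2-TZVP//B3LYP-D3(BJ)/def2-SVP in the gas phase. Going from electronic energy to electronic energy with zero-point energy at B3LYP-D3(BJ)/def2-SVP in the gas phase moves the barrier, counted from the reactant at its lowest located minimum, by 0.5 kcal/mol, which counts as about the same. Enthalpy is the next kind to check, and it gives the step a 22.5 kcal/mol barrier in enthalpy above the reactant at its lowest located minimum at ωB97M-V/def2-TZVP//B3LYP-D3(BJ)/def2-SVP in the gas phase.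

The free energy of activation is the difference in free energy between the transition state and the reactant, at a stated temperature and standard state. With harmonic vibrations the calculation reports a 23.6 kcal/mol barrier in free energy (harmonic, 1 atm) above the reactant at its lowest located minimum at ωB97M-V/def2-TZVP//B3LYP-D3(BJ)/def2-SVP in the gas phase. Going from electronic energy to free energy (harmonic, 1 atm) at B3LYP-D3(BJ)/def2-SVP in the gas phase moves the barrier, counted from the reactant at its lowest located minimum, by 0.1 kcal/mol, which counts as about the same.

What of the low modes, which a careful reader wants checked? Handled after Grimme, they give a 23.5 kcal/mol barrier in free energy (low modes after Grimme, 1 atm) above the reactant at its lowest located minimum at ωB97M-V/def2-TZVP//B3LYP-D3(BJ)/def2-SVP in the gas phase. Going from electronic energy to free energy (low modes after Grimme, 1 atm) at B3LYP-D3(BJ)/def2-SVP in the gas phase moves the barrier, counted from the reactant at its lowest located minimum, by 0.0 kcal/mol, which counts as about the same.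

And the standard state? The harmonic count then comes to a 23.6 kcal/mol barrier in free energy (harmonic, 1 M) above the reactant at its lowest located minimum at ωB97M-V/def2-TZVP//B3LYP-D3(BJ)/def2-SVP in the gas phase. The count with the low modes after Grimme comes to a 23.5 kcal/mol barrier in free energy (low modes after Grimme, 1 M) above the reactant at its lowest located minimum at ωB97M-V/def2-TZVP//B3LYP-D3(BJ)/def2-SVP in the gas phase.

One question remains open: from where is all this counted? Every barrier so far stands on the reactant at its lowest located minimum. The minimum at the reactant end of the path is a starting point of its own, and from it the step has a 23.5 kcal/mol barrier in electronic energy above the minimum at the reactant end of the path at ωB97M-V/def2-TZVP//B3LYP-D3(BJ)/def2-SVP in the gas phase.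

Where does the step lead? The step has a -10.0 kcal/mol reaction energy in electronic energy between the minima at the two ends of the path at B3LYP-D3(BJ)/def2-SVP in the gas phase. The calculation finds a -0.1 kcal/mol reaction energy in electronic energy between the minima at the two ends of the path at ωB97M-V/def2-TZVP//B3LYP-D3(BJ)/def2-SVP in the gas phase. In solution an allylic sulfoxide is as a rule more stable than its sulfenate, so that rearrangement usually runs slightly uphill.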